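`CC(=O)[N-:4][N+:8](C)=[CH2:6].C[CH:7]=[CH2:3]>>CC(=O)[N:4]1[N:8](C)[CH2:6][C@@H:7](C)[CH2:3]1`

`CC(=O)[N-:4][N+:8](C)=[CH2:6].N#C[CH:7]=[CH2:3]>>CC(=O)[N:4]1[N:8](C)[CH2:6][C@@H:7](C#N)[CH2:3]1`

The pair shown is made of two reactions of a single class: each time, from left to right as drawn, a 1,3-dipolar cycloaddition of an azomethine imine to an alkene.

Both reactions use the same azomethine imine on the left-hand side: N4 carries the acetyl group and a negative charge, N8 carries a methyl group and a positive charge, and N8 is double-bonded to the methylene carbon C6. Its partner is an alkene with the double bond C7-C3, and C3 is a plain methylene end. So two molecules go in, and one comes out. The right-hand side of each reaction is a five-membered ring made of N4, N8, C6, C7 and C3, and the two charges are gone. Two bonds form: C6-C7 and N4-C3. C6-N8 drops to a single bond, and C7-C3 drops to a single bond. One group is changed from one member to the other, and it stands on C7. On the left-hand side, the methyl member has a methyl group on this alkene carbon, and the cyano member has a cyano group there. On the right-hand side, the same group stands on C7, now a ring carbon bonded to C6 and C3. In both members and on both sides, the group sits directly on an atom whose bonds change.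

A reaction energy is, for both members, the difference between the separate, relaxed molecules of the two sides, left-hand side subtracted from right-hand side; what is compared throughout is the electronic reaction energy in the gas phase; which member has the lower, that is the more negative, reaction energy is said only for differences above 1.0 kcal/mol; the four numbers rest on the structures optimised at B3LYP-D3(BJ)/def2-SVP.

At B3LYP-D3(BJ)/def2-SVP the methyl member shows a reaction energy of -47.2 kcal/mol, the cyano member one of -45.8 kcal/mol; the methyl member's reaction energy is the lower of the two, by 1.4 kcal/mol.

At ωB97M-V/def2-TZVP, -49.0 kcal/mol is computed as the reaction energy of the methyl member, -48.4 kcal/mol as that of the cyano member; with a difference of 0.6 kcal/mol no lower member is named.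

The difference, the cyano member's reaction energy less the methyl member's, is itself a reaction energy: that of a formal exchange, the cyano member's reaction run forwards and the methyl member's run backwards.

As the level changes, the methyl member's reaction energy shifts by -1.8 kcal/mol, the cyano member's by -2.6 kcal/mol; the difference was +1.4 kcal/mol and becomes +0.6 kcal/mol: a change of 0.8 kcal/mol.

From 303 reactions of this class 288 pairs were formed and counted: 0.5 kcal/mol is the median size of a difference's change, 2.0 kcal/mol that of a reaction energy's shift; in eight pairs out of ten the change is 1.0 kcal/mol or less; a lower member can be named at B3LYP-D3(BJ)/def2-SVP in 200 pairs: at ωB97M-V/def2-TZVP the same member is lower in 180, the other in none, and the call is too close in 20; this pair was itself counted for the class.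

Looking ahead to the next pair of this class, the difference at ωB97M-V/def2-TZVP can be put equal to the one at B3LYP-D3(BJ)/def2-SVP, a rule that is off by 1.0 kcal/mol or less eight times out of ten; of the 200 ranked pairs the ranking survives in 180; for a single reaction energy the median shift is 2.0 kcal/mol: at least twice a difference's 0.5 kcal/mol; agreement between the two settings is counted; the accuracy of either level is a separate matter.

For this pair the rule is off by 0.8 kcal/mol, a miss within the 1.0 kcal/mol that covers eight pairs in ten; the ranking that can be given at B3LYP-D3(BJ)/def2-SVP, with the methyl member lower, is too close to call at ωB97M-V/def2-TZVP.

How often such an estimate holds was counted on some computed cases of the class; for further cases it may hold less often.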